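`Br[C:9]([CH:5]=[CH2:1])=[CH2:7].CC(C)CC[CH:3]=[O:4]`

Start with the diene partner. Bromine sits on C9, an inner carbon, and C9 is double-bonded to the methylene end C7. The other inner carbon, C5, carries a hydrogen and is double-bonded to the methylene end C1. On the partner, C3 is the carbonyl carbon, with a hydrogen and a branched alkyl chain on it, and O4 is its oxygen. The reaction as drawn: `Br[C:9]([CH:5]=[CH2:1])=[CH2:7].CC(C)CC[CH:3]=[O:4]>>CC(C)CC[C@@H:3]1[CH2:7][C:9](Br)=[CH:5][CH2:1][O:4]1`.

The step drawn here, read from left to right, is a hetero-Diels-Alder reaction of a diene with a heterodienophile.

Now read the two sides against each other. Two bonds form, C7-C3 and C1-O4, so a six-membered ring closes in the product. Walking round that ring gives C3, C7, C9, C5, C1, O4, and back to C3. Note the connectivity: the methylene end next to the bromine-bearing carbon goes to the carbonyl carbon, and the methylene end next to C5 goes to the oxygen. C9-C5 rises to a double bond. C7-C9 and C5-C1 each drop to a single bond, and C3-O4 drops to a single bond. Bromine stays on C9, and the chain stays on C3.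

At the saddle point the calculation has the reacting atoms in a ring of six atoms, and the transition state is endo.

Open questions for these notes. How high is this saddle point above the separated molecules? What does each other level do to that number, and which way does each shift go? What about the reaction energy?

The saddle point and the minima on both sides were optimised at B3LYP-D3(BJ)/def2-SVP in the gas phase, and all other levels here are single points on those same structures. The level is B3LYP-D3(BJ)/def2-SVP in the gas phase, the energies are given in electronic energy and a barrier is counted from the separated molecules, unless something else is named.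

Shifts come before barriers. Basis set swapped, functional kept: in electronic energy in the gas phase, the change from B3LYP-D3(BJ)/def2-SVP to B3LYP-D3(BJ)/6-31G(d)//B3LYP-D3(BJ)/def2-SVP moves the barrier, counted from the separated molecules, by 1.0 kcal/mol: the two values count as about the same. Next, a new functional: in electronic energy in the gas phase, the change from B3LYP-D3(BJ)/def2-SVP to M06-2X/def2-TZVP//B3LYP-D3(BJ)/def2-SVP raises the barrier, counted from the separated molecules, by 5.4 kcal/mol. Then another one: in electronic energy in the gas phase, the change from B3LYP-D3(BJ)/def2-SVP to ωB97M-V/def2-TZVP//B3LYP-D3(BJ)/def2-SVP raises the barrier, counted from the separated molecules, by 5.2 kcal/mol. The last functional comes with two basis sets. With the basis set of the geometry's own level, in electronic energy in the gas phase, the change from B3LYP-D3(BJ)/def2-SVP to ωB97X-D/def2-SVP//B3LYP-D3(BJ)/def2-SVP raises the barrier, counted from the separated molecules, by 3.5 kcal/mol. With the other basis set, in electronic energy in the gas phase, the change from B3LYP-D3(BJ)/def2-SVP to ωB97X-D/def2-TZVP//B3LYP-D3(BJ)/def2-SVP raises the barrier, counted from the separated molecules, by 6.3 kcal/mol.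

Now the barrier itself, in the same order of levels. Keeping the structures of the saddle point and of the minima on both sides as B3LYP-D3(BJ)/def2-SVP gave them, the barrier in electronic energy above the separated molecules in the gas phase is 20.1 kcal/mol at B3LYP-D3(BJ)/def2-SVP, 19.1 kcal/mol at B3LYP-D3(BJ)/6-31G(d), 25.5 kcal/mol at M06-2X/def2-TZVP, 25.3 kcal/mol at ωB97M-V/def2-TZVP, 23.6 kcal/mol at ωB97X-D/def2-SVP and 26.4 kcal/mol at ωB97X-D/def2-TZVP.

Now the step as a whole, from the separate molecules on the left to the product on the right.

The starting entry is a reaction energy that comes to -28.0 kcal/mol in electronic energy between the separate, relaxed molecules of the two sides at B3LYP-D3(BJ)/def2-SVP in the gas phase. The basis set swap brings a reaction energy that comes to -28.5 kcal/mol in electronic energy between the separate, relaxed molecules of the two sides at B3LYP-D3(BJ)/6-31G(d)//B3LYP-D3(BJ)/def2-SVP in the gas phase. Then come a reaction energy that comes to -28.8 kcal/mol in electronic energy between the separate, relaxed molecules of the two sides at M06-2X/def2-TZVP//B3LYP-D3(BJ)/def2-SVP in the gas phase and a reaction energy that comes to -28.6 kcal/mol in electronic energy between the separate, relaxed molecules of the two sides at ωB97M-V/def2-TZVP//B3LYP-D3(BJ)/def2-SVP in the gas phase. Closing the round are a reaction energy that comes to -33.7 kcal/mol in electronic energy between the separate, relaxed molecules of the two sides at ωB97X-D/def2-SVP//B3LYP-D3(BJ)/def2-SVP in the gas phase and a reaction energy that comes to -27.9 kcal/mol in electronic energy between the separate, relaxed molecules of the two sides at ωB97X-D/def2-TZVP//B3LYP-D3(BJ)/def2-SVP in the gas phase.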